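The forecaster could see the drawn structures and the list of bonds that change, and the numbers of the calculation stayed hidden from it. Partner A is `[H][H]`, which bears Ha and Hb, and partner B is `[H]/[N:5]=[C:9](O)/[C:6](O)=[CH:3]/O`, which bears C3, N5, C6 and C9. In partner B, N5 is double-bonded to C9, C9 is joined to C6 by a single bond, and C6 is double-bonded to C3. C9, C6 and C3 each carry a hydroxyl group, and N5 and C3 are the two ends of this chain. Ha goes to N5 and Hb goes to C3, so two bonds form, N5-Ha and C3-Hb, and Ha-Hb breaks. In the drawn product C9-N5 drops to a single bond, C3-C6 drops to a single bond and C9-C6 rises to a double bond. Counting C3, C6, C9, N5, Ha and Hb gives a ring of six atoms at the transition state.

What does it take to push a hydrogen molecule across the ends of that chain? The forecaster reasoned that partner A would offer no low-lying orbitals to accept density. It also thought that the two new bonds would have to form at atoms set wide apart, and it reasoned that both points would push the barrier up. The forecaster expected the hydroxyl groups to make partner B electron rich. It expected N5 to be a good acceptor of a proton-like hydrogen, and it reasoned that this would bring the barrier down somewhat. The forecaster expected the two forming bonds to be of intermediate length at the transition state. It reasoned that N5-Ha should be the shorter of them because the nitrogen end would be the more basic. The forecaster judged that the reaction should give off energy overall with the bonds only partly formed at the top. It concluded that the transition state should be central.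

Now the calculation. It locates a transition state with a single imaginary frequency of 1622i cm-1, and the path runs in one stage. Then the motion that carries the atoms over the top. Of the stretching of the three forming and breaking bonds in the imaginary mode, Ha-Hb makes up 48%. Of the stretching of the three forming and breaking bonds in the imaginary mode, N5-Ha makes up 34%. Of the stretching of the three forming and breaking bonds in the imaginary mode, C3-Hb makes up 17%.

Anyone planning this step wants the height of the climb. The level is ωB97M-V/def2-TZVP//B3LYP-D3(BJ)/def2-SVP in the gas phase and the energies are given in electronic energy, unless something else is named; a barrier is counted from the separated molecules. The bill splits into the price of distorting each partner and the interaction between them. The 18.2 kcal/mol of electronic energy to distort partner A, the 24.2 kcal/mol of electronic energy to distort partner B and the electronic interaction energy of -7.3 kcal/mol between them add up to the barrier of 35.1 kcal/mol in electronic energy above the separated molecules at B3LYP-D3(BJ)/def2-SVP in the gas phase. For the whole step the climb comes out as a barrier of 40.5 kcal/mol in electronic energy above the separated molecules at ωB97M-V/def2-TZVP//B3LYP-D3(BJ)/def2-SVP in the gas phase. The blind forecast of 38.0 kcal/mol for the barrier in electronic energy above the separated molecules at ωB97M-V/def2-TZVP//B3LYP-D3(BJ)/def2-SVP in the gas phase came out 2.5 kcal/mol too low.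

Now the atoms at the top of that climb. The hydrogen molecule starts with Ha-Hb measuring 0.77 Å at the reactant end of the path, and the saddle point has Ha-Hb measuring 1.03 Å at the transition state. The carbon end shows C3-Hb measuring 1.75 Å. The forecast of 1.55 Å for C3-Hb came out 0.20 Å too short. At the nitrogen end stands N5-Ha measuring 1.29 Å. The forecast of 1.42 Å for N5-Ha came out 0.13 Å too long. The finished bonds come to C3-Hb measuring 1.11 Å at the product end of the path and N5-Ha measuring 1.02 Å.

The remaining question is where the transition state stands between the two ends of the path. By bond order is meant the Wiberg bond order in the IAO basis, at B3LYP-D3(BJ)/def2-SVP. C3-Hb has made 34% of its change in bond order at the transition state, and N5-Ha has made 52% of its change in bond order. Ha-Hb has made 56% of its change in bond order. In the chain of partner B the saddle point shows C9-N5 with a bond order of 1.41, C9-C6 with a bond order of 1.28 and C3-C6 with a bond order of 1.36. On average the three forming and breaking bonds stand at 47% of their change in bond order. The blind forecast that the transition state would be central holds: this is a central transition state.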